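The propyl member: `CCC[C:10]1=[C:8](C(=O)OC)[C:2](=[O:4])[C:1](=[O:9])[N:5]1C>>CCC/[C:10]([C:8](C(=O)OC)=[C:2]=[O:4])=[N:5]\C.[C-:1]#[O+:9]`. The trifluoromethyl member: `COC(=O)[C:8]1=[C:10](C(F)(F)F)[N:5](C)[C:1](=[O:9])[C:2]1=O>>COC(=O)[C:8](/[C:10](C(F)(F)F)=[N:5]/C)=[C:2]=O.[C-:1]#[O+:9]`.

Read from left to right, both reactions drawn here are of one class: each is a loss of carbon monoxide from a pyrrole-2,3-dione to an imidoylketene.

Same in both: the ring, the bonds that break, the way the rest of the ring opens up. Each reactant is a five-membered ring of four carbons and one nitrogen. Going round it by label: N5 carries a methyl group and is bonded to C1 and C10; C1 is a carbonyl carbon, double-bonded to O9; C2, next to it, is a second carbonyl carbon; C8 carries the methyl ester group and is double-bonded to C10. Two bonds break, N5-C1 and C1-C2, and no bond forms between atoms that start unbonded. C1 leaves with O9, and C1-O9 rises to a triple bond. In the chain that remains, N5-C10 rises to a double bond, C8-C10 drops to a single bond, and C2-C8 rises to a double bond, with C2 keeping its oxygen. The one thing changed is the group on C10: propyl in the propyl member, trifluoromethyl in the trifluoromethyl member. C10 is an end of neither broken bond. It is directly bonded to N5, which loses its bond to C1, and it is the shared atom of N5-C10 and C8-C10. Each reaction gives two products: the open-chain imidoylketene, still carrying its group on C10, and carbon monoxide.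

The kind of energy and the level stay the same throughout: electronic energy, at B3LYP-D3(BJ)/def2-SVP; no lower barrier is named where the two lie within 1.0 kcal/mol; both members' barriers are counted from the reactant at its lowest located minimum; the energies in both media rest on the geometries optimised in the gas phase.

In the gas phase one finds a barrier of 48.4 kcal/mol for the propyl member and of 43.3 kcal/mol for the trifluoromethyl member; the gap is 5.1 kcal/mol, and the lower barrier is the trifluoromethyl member's.

In a conductor-like polarizable continuum model of toluene the barrier is 52.0 kcal/mol for the propyl member and 45.3 kcal/mol for the trifluoromethyl member; the gap is 6.7 kcal/mol, and the lower barrier is the trifluoromethyl member's.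

Between the gas phase and the conductor-like model of toluene the two barriers move by +3.6 kcal/mol (the propyl member) and +2.0 kcal/mol (the trifluoromethyl member); the trifluoromethyl member's barrier less the propyl member's makes a gap of -5.1 kcal/mol before the change and of -6.7 kcal/mol after, a move of 1.6 kcal/mol.

Across 252 counted pairs of 158 reactions in this class, a gap moves by 0.3 kcal/mol in the median where a barrier moves by 2.8 kcal/mol (sizes alone), and by 0.7 kcal/mol or less in eight pairs of ten; of the 186 pairs with a called gap in the gas phase the order is the same in the conductor-like model of toluene for 181, the other way round for none and too close to call for 5; the class's count takes in this pair too.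

Turning to a further pair of the class, the gap in the conductor-like model of toluene is estimated as the gap in the gas phase, plus or minus 0.7 kcal/mol in eight cases of ten; the barriers themselves move at least twice as far: 2.8 kcal/mol in the median against 0.3 kcal/mol; how true the continuum model is lies outside these numbers.

With 1.6 kcal/mol, the move of this pair's gap lies beyond the allowance of 0.7 kcal/mol; the pair's order holds: the trifluoromethyl member has the lower barrier in the gas phase and in the conductor-like model of toluene.

How often such an estimate holds was counted on some computed cases of the class; for further cases it may hold less often.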